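How far have the two reacting bonds changed at the saddle point of this step, and how high is its barrier?

The step as drawn is `C(OC(=O)c1n([c:5]([O-:1])cc1N)-n1c(C)nc2ccccc2c1=O)C.c1cc(ccc1[CH2:9][Br:7])F>>[CH2:9]([O:1][c:5]1cc(c(C(=O)OCC)n1-n1c(c2c(nc1C)cccc2)=O)N)c1ccc(F)cc1.[Br-:7]`. The step is a substitution of halide by an aryloxide.

Begin with the left side. The substrate contains a five-membered ring with one nitrogen in it. That nitrogen carries a second, fused ring system through a nitrogen-nitrogen bond, and this system bears a methyl group and a ring carbonyl. C5 stands next to the ring nitrogen and carries O1, the atom with the negative formal charge. The ester group stands on the ring carbon at the other side of that nitrogen, and the amino group on the carbon beyond it. In the fluorobenzyl bromide, C9 is a methylene carbon between Br7 and a benzene ring that bears fluorine.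

Two bonds are at stake: O1-C9 forms and C9-Br7 breaks. In the products the negative charge stands on Br7, as bromide, and the other product is neutral.

What are the two lengths at the saddle point, and what are the bond orders there? What angle do O1, C9 and Br7 make? Which partner gives up charge?

For comparison with the saddle point, the calculation finds C9-Br7 measuring 1.98 Å at the reactant end of the path and O1-C9 measuring 1.45 Å at the path's end. The optimised transition state has O1-C9 at 2.01 Å and C9-Br7 at 2.50 Å at the transition state. Charges and Wiberg bond orders were taken from GFN2-xTB. The same structure shows O1-C9 with a bond order of 0.32 at the transition state and C9-Br7 with a bond order of 0.46. O1 is also joined to the ring through C5-O1, and here the computed structure has C5-O1 with a bond order of 1.35. The atoms O1, C9 and Br7 make an angle O1-C9-Br7 of 167° at the saddle point. As for the flow of charge between the partners, the substrate has given up charge at the saddle point, and the fluorobenzyl bromide has taken up charge at the transition state.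

What remains is the height of the step. Both geometries and energies were produced by the neural network potential OrbMol v2. Barriers count from the partners' complex, in gas-phase free energy (298 K and 1 atm, low modes after Grimme), unless said otherwise. The step has a barrier of 18.9 kcal/mol. The barrier belongs to one initial conformer. The potential aims to copy ωB97M-V with def2-TZVPD.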